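Which groups sit on the reacting atoms? The step as drawn is `CCC[C@H:2]([CH3:5])[N+:6](C)(C)[O-:1]>>CCC[CH:2]=[CH2:5].C[N:6](C)[OH:1]`.

The step drawn here, read from left to right, is a Cope elimination.

What stands on the left? One molecule, `CCC[C@H:2]([CH3:5])[N+:6](C)(C)[O-:1]`, an amine oxide. C2 is a stereocentre that carries a propyl chain, the methyl carbon C5 and the nitrogen N6. N6 bears a formal positive charge, and O1, bonded to it, bears a formal negative charge.

What stands on the right? Two neutral molecules. One is the alkene `CCC[CH:2]=[CH2:5]`, in which C2 is no longer a stereocentre. The other is the hydroxylamine `C[N:6](C)[OH:1]`, which has two methyl groups on N6 and a hydrogen on O1.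

Which bonds are new and which are gone? H5-O1 is the new bond, and H5 comes from the methyl carbon C5. H5-C5 is lost. C2-N6 breaks, which parts the two molecules. C5-C2 rises to a double bond.

Both reaction energies are differences between the separate, relaxed molecules of the two sides, product side less reactant side; the class is one in which one molecule becomes two; the geometries, the harmonic frequencies and the energies all come from one level, B3LYP-D3(BJ)/def2-SVP in the gas phase; free energies are for ideal gases at 298.15 K, each species at 1 atm. The correction of this step is -16.6 kcal/mol: its reaction energy is 6.8 kcal/mol in electronic energy and -9.8 kcal/mol in free energy. By itself the entropy term is -13.8 kcal/mol: each of the two products has translation and rotation of its own, where the one reactant had a single share; the rest of the correction, -2.8 kcal/mol, is zero-point energy and thermal enthalpy. Across all classes, over 8,144 computed steps in which one molecule becomes two (none larger than 24 non-hydrogen atoms), -15.1 kcal/mol is the median correction, and from -17.1 kcal/mol to -13.3 kcal/mol lie four in five; for a similar step of a class not counted here: take 15.1 kcal/mol off its electronic reaction energy; margin 2.0 kcal/mol. The margin is too narrow for some kinds of splitting, though, which take off about 18 kcal/mol. Counting this class alone, 66 steps give a median correction of -17.1 kcal/mol, four in five between -18.4 kcal/mol and -16.2 kcal/mol; this step's own correction lies inside that range. To estimate the reaction energy in free energy of a further step of this class, take 17.1 kcal/mol off its electronic reaction energy and allow 1.3 kcal/mol, that range's farthest reach from its median; the margins told here describe the correction's spread, not the reaction energy's accuracy. The coarser rule, worked on this step, gives -8.3 kcal/mol where the calculation has -9.8 kcal/mol: 1.5 kcal/mol apart, inside the coarser rule's margin of 2.0 kcal/mol. The class's rule yields 6.8 kcal/mol less 17.1 kcal/mol, that is -10.3 kcal/mol, and leaves 0.5 kcal/mol to the computed -9.8 kcal/mol: inside the class's margin of 1.3 kcal/mol; of the two the class's rule lands nearer.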